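`C[C:2]#[N+:6][N-:10]/[C:4](C)=[C:3](/C1CCC1)[CH3:7]`

The bonds to make and break are H7-C2 and H7-C7, in this reaction as drawn: `C[C:2]#[N+:6][N-:10]/[C:4](C)=[C:3](/C1CCC1)[CH3:7]>>C/[CH:2]=[N:6]/[N:10]=[C:4](/C)[C:3](C1CCC1)=[CH2:7]`. As drawn, from left to right, this step is a [1,6] shift of hydrogen from a methyl group, cis to the dipole on the far carbon of the vinyl group, to the nitrile carbon of an N-vinyl nitrile imine, giving an azine. This shift is one of two rival steps of this nitrile imine, and this calculation does not show it to beat the other, ring closure to a 4H-pyrazole. On the left stands the nitrile imine `C[C:2]#[N+:6][N-:10]/[C:4](C)=[C:3](\[CH3:7])C1CCC1`, a neutral molecule that carries a formal plus charge on N6 and a formal minus charge on N10. On the right stands the azine `[CH2:7]=[C:3](/[C:4](C)=[N:10]\[N:6]=[CH:2]\C)C1CCC1`, drawn with no formal charges. H7-C2 forms and H7-C7 breaks. H7 starts on C7, a methyl carbon attached to C3, and ends on C2, the carbon at the far end of the chain C7, C3, C4, N10, N6, C2, six atoms in all. That leaves C7 as a methylene end and gives C2 a hydrogen it did not have. In the reactant C2 is the nitrile carbon, with a methyl group as its carbon substituent, and C3 bears a cyclobutyl ring. C4 bears a second methyl group. The remaining drawn changes run along the chain. C7-C3 rises to a double bond. C3-C4 drops to a single bond. C4-N10 rises to a double bond. N6-C2 drops from a triple bond to a double bond. The level is B3LYP-D3(BJ)/def2-SVP in the gas phase, for geometries and harmonic frequencies too; each reaction energy is the difference between the reactant and the product, each at its lowest located minimum: what the product side has, less what the reactant side has; throughout this class one molecule becomes another; free energies are for ideal gases at 298.15 K, each species at 1 atm; the entropy term of a correction is minus that temperature times the change of entropy, so a loss of entropy gives it a plus sign. This step's reaction energy is -21.2 kcal/mol in electronic energy and -19.8 kcal/mol in free energy: a correction of +1.4 kcal/mol. +1.5 kcal/mol is the entropy term by itself: with the count of molecules unchanged, translation carries over and rotation nearly so; the rest of the correction, -0.1 kcal/mol, is zero-point energy and thermal enthalpy. Across all classes, over 17,607 computed steps in which one molecule becomes another (none larger than 26 non-hydrogen atoms), the corrections have their median at +0.1 kcal/mol; -1.6 kcal/mol to +3.1 kcal/mol holds four in five; a step of an unknown class can go by the rule by the count of molecules: its electronic reaction energy alone, with a margin of 3.0 kcal/mol. In this one class 99 steps are counted: median correction +1.4 kcal/mol, four fifths of them between +0.6 kcal/mol and +2.5 kcal/mol; this step's own correction lies inside that range. The class's own rule puts the reaction energy in free energy of a further step of the class at its electronic reaction energy plus 1.4 kcal/mol, margin 1.1 kcal/mol, that range's farthest reach from its median, which covers at least four in five of the counted steps; a margin here is on the correction alone, not on the reaction energy's own accuracy; a class whose margin is over half of its median (1.1 kcal/mol on 1.4 kcal/mol) settles the correction's sign in four cases of five and leaves its size between +0.6 kcal/mol and +2.5 kcal/mol: the sign carries over, the amount does not. This step by the count of molecules: -21.2 kcal/mol unchanged, against -19.8 kcal/mol from the calculation, a gap of 1.4 kcal/mol, inside the count's margin of 3.0 kcal/mol. With the class's median, -21.2 kcal/mol plus 1.4 kcal/mol, the estimate for this step, -19.8 kcal/mol, meets the computed value to the tenth; on this step the class's rule is the closer of the two. On the same geometries the more reliable ωB97M-V/def2-TZVP gives this step an electronic reaction energy of -28.8 kcal/mol.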